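State where the transition state lies and how high the barrier is for the step `COCC(=O)[N:5]=[S@:2](C)[CH2:1][C:3](Cl)=[CH2:7]>>COCC(=O)[N:5]([CH2:7][C:3](Cl)=[CH2:1])[S:2]C`.

At the reactant end of the path, the sulfur atom S2 carries three groups: a methyl group, the methylene carbon C1, and N5 through a double bond. N5 in turn bears an acyl group, whose carbonyl carbon leads to a methylene group with a methoxy group on it. C1 is joined to C3, C3 bears the chlorine atom, and C3 is doubly bonded to the terminal methylene carbon C7. The chain of reacting atoms runs N5, S2, C1, C3, C7.

At the product end, N5 is bonded to C7, to S2 and to the carbonyl carbon of the acyl group, and S2 keeps its methyl group. The chlorine atom stays on C3, and C1 is now the terminal methylene carbon. Comparing both sides, C7-N5 forms and C1-S2 breaks. C3-C1 rises to a double bond, and C7-C3 and S2-N5 drop to single bonds.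

As drawn, from left to right, this step is a [2,3] rearrangement of an allyl sulfilimine to an N-allyl sulfenamide.

For the path, unless something else is named, barriers are counted from the minimum at the reactant end of the path and given in electronic energy, in the gas phase, at B3LYP-D3(BJ)/def2-SVP. Bond orders are Wiberg bond orders in the IAO basis.

The bonds to look at along the path are C7-N5, the new one, and C1-S2, the old one. 26% of the way along the stretch of the path in which the bonds change, the electronic energy at B3LYP-D3(BJ)/def2-SVP in the gas phase lies 5.1 kcal/mol above the minimum at the reactant end of the path; C7-N5 measures 2.74 Å (bond order 0.05), C1-S2 measures 1.98 Å (0.73).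

Where on the path of C7-N5 and C1-S2 does the transition state lie? The transition state is reached at 52% of the stretch of the path in which the bonds change. Which lengths and bond orders do C7-N5 and C1-S2 have at that point? 52% of the way along the stretch of the path in which the bonds change, the electronic energy at B3LYP-D3(BJ)/def2-SVP in the gas phase lies 7.8 kcal/mol above the minimum at the reactant end of the path; C7-N5 measures 2.32 Å (bond order 0.23), C1-S2 measures 2.25 Å (0.49).

Is the transition state early or late for C7-N5 and C1-S2? Early or late is judged here by the bond orders: on average the two forming and breaking bonds have come 33% of their way at the transition state (early under 40%, late over 60%), which makes it early; the place on the way, in per cent of the stretch, is a second measure.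

How high is the barrier on the way from C1-S2 to C7-N5? For the step at C7, N5, C1 and S2, the calculation finds a barrier of 7.8 kcal/mol at B3LYP-D3(BJ)/def2-SVP in the gas phase, in electronic energy, above the minimum at the reactant end of the path. The same step across these four atoms has a barrier of 17.3 kcal/mol at ωB97M-V/def2-TZVP//B3LYP-D3(BJ)/def2-SVP in the gas phase, in electronic energy, above the minimum at the reactant end of the path beside it. The path has a single stage.

Then C7-N5 and C1-S2 are the bonds to look at again. 99% of the way along the stretch of the path in which the bonds change, the electronic energy at B3LYP-D3(BJ)/def2-SVP in the gas phase lies 16.7 kcal/mol below the minimum at the reactant end of the path; C7-N5 measures 1.52 Å (bond order 0.91), C1-S2 measures 2.81 Å (0.04). From the point at 99% of that stretch the energy has 18.8 kcal/mol yet to fall to the minimum at the product end of the path. The step has a -35.5 kcal/mol reaction energy at B3LYP-D3(BJ)/def2-SVP in the gas phase, in electronic energy, between the minima at the two ends of the path. Oxidised sulfur needs a larger basis than def2-SVP. With the geometries unchanged, a better level, ωB97M-V/def2-TZVP, gives this step a reaction energy of -25.7 kcal/mol.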